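How high is the barrier when two molecules of this ketene join into a four-membered ring, and how far does that number shift from one calculation to the next?

Start with the bonds to be made and broken, which the labels in `CC[C:3](C)=[C:8]=O.CCC(C)=[C:4]=[O:6]>>CC/C(C)=[C:4]1/[C@:3](C)(CC)[C:8](=O)[O:6]1` spell out. Two bonds form, C3-C4 and C8-O6. Nothing breaks outright as drawn. Instead, C3-C8 drops to a single bond and C4-O6 drops to a single bond.

Now take the two reactants in turn. They are the same compound, and each is a chain of three atoms joined by two double bonds: a carbon bearing a methyl and an ethyl group, then a carbon with no substituent, then oxygen. The two copies do different work, though. In one, the labels sit on C3, the carbon with the methyl and the ethyl group, and on its neighbour C8; the oxygen on C8 carries no label and stays a carbonyl oxygen. In the other, the labels sit on C4 and O6, the carbon-oxygen double bond at the end of the chain, and the double bond from C4 to the carbon with the methyl and the ethyl group is left alone.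

So follow the atoms. C3 starts with three neighbours and takes C4 as its fourth, ending as a carbon with four single bonds, drawn with a defined configuration. C8 keeps its carbonyl oxygen and takes O6 as a new neighbour, so it ends as the carbonyl carbon of a cyclic ester. C4 ends with single bonds to C3 and O6 and an exocyclic double bond. Walk round the product and the ring reads C3, C4, O6, C8 and back to C3: four atoms, three carbons and one oxygen. Each of these four atoms takes part in exactly two of the changing bonds, so the four changes make a closed loop. What remains is the height of the barrier for this reorganisation.

No structure was relaxed in a solvent: each number there rests on single points at the gas-phase geometries and is set against the gas phase; energies are electronic, at B3LYP-D3(BJ)/def2-SVP, the barrier counted from the complex of the two partners; 0.5 kcal/mol or less counts as about the same. The calculation finds a barrier of 27.4 kcal/mol in the gas phase for this step. For acetonitrile, the conductor-like model lowers the barrier by 5.3 kcal/mol; SMD lowers it by 5.3 kcal/mol. For toluene, the conductor-like model lowers the barrier by 2.8 kcal/mol; SMD lowers it by 2.4 kcal/mol. Acetonitrile leaves the barrier 2.5 kcal/mol below where toluene leaves it, both in the conductor-like model. Charges are IAO charges. The labelled atoms are C3 and C8 of one molecule and C4 and O6 of the other; C3-C4 and C8-O6 form at them, and C3-C8 and C4-O6 each drop to a single bond. The labelled atoms bear 0.11 e more charge, whatever its sign, at the transition state than at the reactant end of the path. Take 100 steps computed alike whose labelled atoms bear over 0.10 e more charge, signs aside, at the transition state: acetonitrile in the conductor-like model lowers the barrier in 64 of them, leaves it about the same in 20 and raises it in 16; this step is among the 64 with the lower barrier; in SMD acetonitrile lowers this step's barrier.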